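The opening thought on seeing `[CH:7]#[N+:6][S-:3].C[C:9](C)=[CH:8]c1ccncc1>>C[C:9]1(C)[CH:7]=[N:6][S:3][C@H:8]1c1ccncc1` concerns a chain of three atoms in one molecule and a double bond in the other. As drawn, from left to right, this step is a 1,3-dipolar cycloaddition of a nitrile sulfide to an alkene. Partner A is `[CH:7]#[N+:6][S-:3]`, which bears S3, N6 and C7, and partner B is `C[C:9](C)=[CH:8]c1ccncc1`, which bears C8 and C9. In partner A, C7 carries one hydrogen and is joined to N6 by a triple bond, while N6 bears the formal positive charge and S3 the formal negative charge. In partner B, C9 carries two methyl groups, and C8 carries one hydrogen and the pyridyl ring. Two new bonds form, C7-C9 and S3-C8. C9-C8 drops to a single bond, and C7-N6 is drawn as a double bond in the product. The product is a five-membered ring that holds a carbon with two methyl groups beside a carbon with the pyridyl ring.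

The forecaster argued, probably mistakenly, that the pyridyl-bearing carbon should have the larger coefficient in the alkene frontier orbital that meets the sulfur end; that orbital, the LUMO, is probably larger on C9. It reasoned that the two methyl groups on C9 would push against the incoming C7. The forecaster concluded that C7-C9 should stay somewhat long at the transition state. The forecaster pictured sulfur as large and soft, and it expected S3-C8 to form from further away. On the height of the barrier, the forecaster thought that nitrile sulfides should be reactive dipoles with small frontier gaps. It argued that the pyridyl alkene would be no strongly activated partner, and it expected the two methyl groups to raise the cost. The forecaster assumed that the free-energy correction from a prereactive complex would add further to the barrier. The forecaster expected a strongly exergonic ring closure because two sigma bonds would form at the expense of two pi bonds. It concluded that the transition state should lie early along the path.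

The calculation now takes over. The level is ωB97M-V/def2-TZVP//B3LYP-D3(BJ)/def2-SVP in the gas phase and the energies are given in free energy (low modes after Grimme, 1 M), unless something else is named; a barrier is counted from the complex of the two partners. The path runs in one stage. The frontier orbitals come next. Partner A has the HOMO of partner A at -6.3 eV at B3LYP-D3(BJ)/def2-SVP and the LUMO of partner A at -0.7 eV at B3LYP-D3(BJ)/def2-SVP. Partner B has the HOMO of partner B at -6.5 eV at B3LYP-D3(BJ)/def2-SVP and the LUMO of partner B at -1.2 eV at B3LYP-D3(BJ)/def2-SVP. Across the pair, the gap from the HOMO of partner A to the LUMO of partner B at B3LYP-D3(BJ)/def2-SVP, 5.0 eV, is smaller than the gap from the HOMO of partner B to the LUMO of partner A at B3LYP-D3(BJ)/def2-SVP, 5.9 eV.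

From one end of the path to the other, the step comes with a -38.0 kcal/mol reaction energy in free energy (low modes after Grimme, 1 M) between the minima at the two ends of the path at ωB97M-V/def2-TZVP//B3LYP-D3(BJ)/def2-SVP in the gas phase. Reaching the transition state requires each partner to change its shape. The electronic distortion energy of partner B at B3LYP-D3(BJ)/def2-SVP in the gas phase, 7.6 kcal/mol, is smaller than that of partner A, 13.2 kcal/mol. The 13.2 kcal/mol of electronic energy to distort partner A, the 7.6 kcal/mol of electronic energy to distort partner B and the electronic interaction energy of -14.5 kcal/mol between them add up to the barrier of 6.3 kcal/mol in electronic energy above the separated molecules at B3LYP-D3(BJ)/def2-SVP in the gas phase. For the step as a whole, the climb comes out as a barrier of 20.4 kcal/mol in free energy (low modes after Grimme, 1 M) above the complex of the two partners at ωB97M-V/def2-TZVP//B3LYP-D3(BJ)/def2-SVP in the gas phase. The blind forecast of 21.0 kcal/mol for the barrier in free energy (low modes after Grimme, 1 M) above the complex of the two partners at ωB97M-V/def2-TZVP//B3LYP-D3(BJ)/def2-SVP in the gas phase came out 0.6 kcal/mol too high, which counts as a hit.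

The geometry of the transition state answers the questions on the two new bonds. The carbon end of the chain has C7-C9 at 2.19 Å at the transition state, on the way to C7-C9 at 1.52 Å at the product end of the path. The blind forecast of 2.30 Å for C7-C9 at the transition state came out 0.11 Å too long, which counts as a hit. The sulfur end has S3-C8 at 2.93 Å, on the way to S3-C8 at 1.86 Å at the product end of the path. The blind forecast of 2.50 Å for S3-C8 at the transition state came out 0.43 Å too short.

Charges and bond orders describe the same structure in electronic terms. By bond order is meant the Wiberg bond order in the IAO basis, by charge the IAO charge, at B3LYP-D3(BJ)/def2-SVP. The sulfur atom goes from -0.10 e on S3 at the reactant end of the path to 0.02 e on S3 at the transition state. The carbon that receives it goes from -0.17 e on C8 at the reactant end of the path to -0.14 e on C8 at the transition state. On the other side of the ring, the calculation has -0.06 e on C7 at the reactant end of the path and -0.06 e on C7 at the transition state. Its partner carbon goes from 0.05 e on C9 at the reactant end of the path to 0.02 e on C9 at the transition state. The new bonds appear with C7-C9 with a bond order of 0.29 and S3-C8 with a bond order of 0.20. The bonds of the two partners stand at C7-N6 with a bond order of 2.21 and C9-C8 with a bond order of 1.53. C7-C9 stands at 30% of its change in bond order, and S3-C8 stands at 21% of its change in bond order. The two forming bonds have made 26% of their change in bond order on average, with a synchronicity of 0.83 at the transition state. The blind forecast that the transition state would be early holds: the saddle point is early.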